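The reactant `C[C:4](=O)[C@H:3](N)[C@@H:2](C)[NH2:7]` carries an acetyl group on C3: the carbonyl carbon C4 bears a methyl group and the oxygen, and is joined to C3. C3 itself holds an amino group that takes no part in the exchange. Its neighbour C2 bears a methyl group and the second amino group, whose nitrogen is N7. With labels the reactant is `C[C:4](=O)[C@H:3](N)[C@@H:2](C)[NH2:7]`. The products are the enamine `C/[CH:2]=[CH:3]/N` and the amide `C[C:4]([NH2:7])=O`. To get from one side to the other, C4-N7 forms, C3-C4 breaks and C2-N7 breaks, and C3-C2 rises to a double bond. N7, C2, C3 and C4 are joined in a chain in the reactant, so the new bond makes of the reacting atoms a ring of four at the transition state.

From the structures alone, the forecaster reasoned that the lone pair on N7 would begin by adding to the carbonyl carbon. It reasoned that the two cleavages would come only once the new bond to C4 was largely made. Of the two cleavages, the forecaster expected C3-C4 to go before C2-N7, because loss of the carbon-carbon bond should release the amide carbonyl and put electron density on C3, which it thought would then expel N7 from C2. The forecaster pictured addition and then cleavage as a path in two stages over one saddle point. Since the heavy reorganisation was thought to come after the addition, the transition state should lie late on the path. The forecaster argued that a four-membered arrangement with two sigma bonds weakening at once should be costly, and it guessed the barrier on those grounds.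

Two conventions are needed for the computed path. On energies, what follows is electronic energy at B3LYP-D3(BJ)/def2-SVP in the gas phase wherever nothing else is named, with each barrier counted from the minimum at the reactant end of the path. On bonding, bond orders are Wiberg bond orders in the IAO basis.

The place to look at the reactant end is the distance from N7 to the carbonyl carbon, beside the two bonds that are to be given up: at 1% of the stretch of the path in which the bonds change the electronic energy at B3LYP-D3(BJ)/def2-SVP in the gas phase is 9.7 kcal/mol above the minimum at the reactant end of the path, with C4-N7 at 2.20 Å (bond order 0.12), C3-C4 at 1.57 Å (0.91), C2-N7 at 1.48 Å (0.98).

The next thing to ask is how the changes are distributed over the path. In the calculation, along the path C3-C4 lags behind C4-N7. Regarding the two cleavages, the blind forecast that C3-C4 would change before C2-N7 along the path stays open: the calculation does not settle it. On the number of stages, the forecast that the path would run in two stages does not hold: the path runs in one stage.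

Where does the saddle point lie within these changes? The forecast that the transition state would be late does not hold: judged by how far the bond changes have come, the transition state is central.

At the product end the matter of interest is the amide bond and the two separations across the former ring: at 98% of the stretch of the path in which the bonds change the electronic energy at B3LYP-D3(BJ)/def2-SVP in the gas phase is 26.4 kcal/mol above the minimum at the reactant end of the path, with C4-N7 at 1.41 Å (bond order 1.08), C3-C4 at 2.44 Å (0.03), C2-N7 at 2.32 Å (0.03).

There remains the height of the path. The top of the profile corresponds to a 57.4 kcal/mol barrier in electronic energy above the minimum at the reactant end of the path at B3LYP-D3(BJ)/def2-SVP in the gas phase. A single-point energy on the same geometries yields a 61.6 kcal/mol barrier in electronic energy above the minimum at the reactant end of the path at ωB97M-V/def2-TZVP//B3LYP-D3(BJ)/def2-SVP in the gas phase. The blind forecast of 48.0 kcal/mol for the barrier in electronic energy above the minimum at the reactant end of the path at B3LYP-D3(BJ)/def2-SVP in the gas phase came out 9.4 kcal/mol too low.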